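What changes in this fragmentation when the ethyl group on the bridgehead carbon is replaced by a difluoromethyl group?

Let us begin with the drawing. The ethyl member reacts like this: `CC[C@:5]12O[C@H:4]([CH:1]=[CH:2]1)[C:9](C(F)(F)F)=[C:6]2C(F)(F)F>>CC[c:5]1o[cH:4][c:9](C(F)(F)F)[c:6]1C(F)(F)F.[CH:2]#[CH:1]`. The other member starts from `FC(F)[C@:5]12[CH:2]=[CH:1][C@H:4](O1)[C:9](C(F)(F)F)=[C:6]2C(F)(F)F`, with difluoromethyl in the place of ethyl. The bicycle has two bridgehead carbons, C5 and C4, joined through the ring oxygen. C5 carries the varied group and C4 carries a hydrogen. C5 is also bonded to C2 and C6, and C4 is also bonded to C1 and C9. C1 and C2 make up the double bond that carries only hydrogens. C6 and C9 make up the other double bond, and each of these two atoms bears a trifluoromethyl group. The two bonds that break are C5-C2 and C4-C1. C1 and C2 leave as acetylene, `C#C`, and the rest remains as the furan `CC[c:5]1o[cH:4][c:9](C(F)(F)F)[c:6]1C(F)(F)F`. So the varied group stands directly on an atom that loses a bond, and the trifluoromethyl group on C6 is its neighbour.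

What might one work out from these structures alone? The forecaster reasoned that C5 would take on partial positive character as C5-C2 lengthened. It reasoned that a group pushing electron density into C5 should ease that process, and that a group pulling density away should oppose it. The forecaster thought that ethyl would act as a weak inductive donor and that difluoromethyl would withdraw density through its two fluorines. The forecaster expected the ethyl member to have the lower barrier. It reasoned that the one saturated carbon between the fluorines and C5 would weaken the withdrawing effect, and it guessed the size of the gap on those terms.

The level is ωB97M-V/def2-TZVP//B3LYP-D3(BJ)/def2-SVP in the gas phase and the energies are given in electronic energy, unless something else is named; a barrier is counted from the reactant at its lowest located minimum. The blind forecast that the ethyl member would have the lower barrier holds: the barrier in electronic energy above the reactant at its lowest located minimum at ωB97M-V/def2-TZVP//B3LYP-D3(BJ)/def2-SVP in the gas phase for the ethyl member, 39.8 kcal/mol, is lower than that for the difluoromethyl member, 42.2 kcal/mol. On the size of the gap, the blind forecast of 1.5 kcal/mol for the gap by which the ethyl member would lie below the other, both barriers taken in electronic energy above the reactant at its lowest located minimum at ωB97M-V/def2-TZVP//B3LYP-D3(BJ)/def2-SVP in the gas phase, came out 0.9 kcal/mol too small, which counts as a hit. Between the two members, the barrier in electronic energy above the reactant at its lowest located minimum at ωB97M-V/def2-TZVP//B3LYP-D3(BJ)/def2-SVP in the gas phase of the ethyl member lies 2.4 kcal/mol below that of the difluoromethyl member.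

Now let us look at the transition states, one bond at a time. By bond order is meant the Wiberg bond order in the IAO basis, by charge the IAO charge, at B3LYP-D3(BJ)/def2-SVP. The transition state is central in both members. The group stands on C5. The bond to ask about is C5-C2, and beside it C4-C1 at the other bridgehead. C5-C2 at the transition state of the ethyl member, 2.14 Å, and C4-C1, 2.14 Å, are about the same, and C5-C2 and C4-C1 are about equally far along at the transition state of the ethyl member. Turning to the other member, C4-C1 at the transition state of the difluoromethyl member, 2.17 Å, is longer than C5-C2, 2.12 Å, and C4-C1 and C5-C2 are about equally far along at the transition state of the difluoromethyl member. Set side by side, the two members are about the same in the C5-C2 distance, the C4-C1 distance, the charge on C4, the charge on C1 and the charge on C2, all at the transition state.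

That leaves the atom that carries the group: the charge on C5 at the transition state of the difluoromethyl member, 0.17 e, is more negative than that at the transition state of the ethyl member, 0.22 e. And where does the step end? The reaction energy in electronic energy between the separate, relaxed molecules of the two sides at ωB97M-V/def2-TZVP//B3LYP-D3(BJ)/def2-SVP in the gas phase for the difluoromethyl member, 18.9 kcal/mol, is higher than that for the ethyl member, 14.7 kcal/mol. One more look at the barriers, this time on the level of the geometries: the barrier in electronic energy above the reactant at its lowest located minimum at B3LYP-D3(BJ)/def2-SVP in the gas phase for the difluoromethyl member, 37.0 kcal/mol, is higher than that for the ethyl member, 35.2 kcal/mol.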